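`C[S@:7](=[O:2])[CH2:9]/[CH:1]=[CH:3]/C(F)(F)F`

Sulfur S7 carries a methyl group and the oxygen O2, and its third neighbour is the methylene carbon C9. At the other end of the chain, C3 bears a trifluoromethyl group and one hydrogen, and C1, with one hydrogen of its own, stands between C9 and C3. The whole change as drawn is `C[S@:7](=[O:2])[CH2:9]/[CH:1]=[CH:3]/C(F)(F)F>>C[S:7][O:2][C@H:3](C(F)(F)F)[CH:1]=[CH2:9]`. The starting material is an open-chain sulfoxide with a defined configuration at sulfur and an (E) double bond between C1 and C3. The atoms C9, C1, C3, O2 and S7 take part, and at the transition state they form a ring of five atoms. On the oxygen side, the new bond C3-O2 forms; on the sulfur side, C9-S7 breaks. In the same step, C3-C1 drops to a single bond, C1-C9 rises to a double bond and S7-O2 drops to a single bond. The product is a sulfenate ester: C3 now bears the oxygen and has a defined configuration, and C9 is the methylene end of a new terminal alkene.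

32 reactions that we have computed ourselves make up a card (the numbers of one class's reactions, counted together) of this reaction's class: each is, as drawn, a [2,3]-sigmatropic rearrangement of an allylic sulfoxide or selenoxide (the Mislow-Evans type); without exception they start from allyl methyl sulfoxide, an allyl methyl sulfoxide with a group on the middle carbon, an (E) group on the far end carbon or two methyl groups on the far end carbon of the allyl part, or a sulfoxide with an unsubstituted allyl group and a carbon group other than methyl on sulfur; their size: 6 to 11 non-hydrogen atoms in all. Electronic energies throughout, at ωB97M-V/def2-TZVP//B3LYP-D3(BJ)/def2-SVP in the gas phase; barriers are measured from the minimum at the reactant end of the path. On the card the middle eight tenths of the barriers run from 23.8 kcal/mol to 28.6 kcal/mol, around a median of 25.6 kcal/mol. The card checks itself: one member is left out and estimated by the median of the rest, and so each in turn; the mean miss is 1.6 kcal/mol, and 75% of the members are met within two kcal/mol. For this reaction the estimate, the median of the other members, is 25.6 kcal/mol. The barrier that the calculation finds for this reaction is 26.0 kcal/mol. The range of eight in ten of the card's barriers has this one inside it. The estimate came out 0.4 kcal/mol too low, a miss smaller than the card's mean error of 1.6 kcal/mol. At the saddle point, for C3-O2 the card's middle eight tenths run from 2.02 Å to 2.12 Å, the card's estimate is 2.07 Å, the calculated length 2.04 Å; for C9-S7 the card's middle eight tenths run from 2.42 Å to 2.54 Å, the card's estimate is 2.48 Å, the calculated length 2.49 Å.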